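The 4-(methoxycarbonyl)phenyl member: `[CH:5]#[CH:1].COC(=O)c1ccc([S:6][OH:3])cc1>>COC(=O)c1ccc([S@:6]([CH:1]=[CH2:5])=[O:3])cc1`. The methyl member: `[CH:5]#[CH:1].C[S:6][OH:3]>>C[S@:6]([CH:1]=[CH2:5])=[O:3]`.

The two reactions shown share their class: either one, taken from left to right as drawn, is a syn addition of a sulfenic acid to an alkyne over five centres, giving the vinyl sulfoxide.

The single change: the group on S6 is 4-(methoxycarbonyl)phenyl in the 4-(methoxycarbonyl)phenyl member and methyl in the methyl member. Left-hand side of each: two molecules. One is the alkyne, C1 and C5 joined by a triple bond, each carrying its own hydrogen. The other is the sulfenic acid, a chain running from the group through S6 to O3 and on to H3. Right-hand side of each: one molecule, the vinyl sulfoxide. S6 carries the group, O3 and a vinyl unit bound through C1, and C5 is the methylene end of that vinyl unit, with the former H3 as one of its two hydrogens. The bond changes are the same for both members, so I note them once: C5-H3 forms, C1-S6 forms, O3-H3 breaks. C5-C1 is triple on the left-hand side and double on the right-hand side, and the sulfur-oxygen bond is drawn single on the left-hand side and double on the right-hand side. Where the group sits: bound straight to S6 on both sides, which puts it on an atom whose bonds change. In the 4-(methoxycarbonyl)phenyl member the atom on S6 is a ring carbon, and the ester group stands para to it, off the reacting atoms; the methyl member has its one carbon on S6.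

Reaction energies are ranked with their signs, the more negative being the lower, and not ranked at 1.0 kcal/mol or less apart; the four reaction energies are electronic energies, computed for the gas phase; the same structures, those optimised at B3LYP-D3(BJ)/def2-SVP, are used at both levels; right-hand side less left-hand side, taken between the separate, relaxed molecules of the two sides: that is either member's reaction energy.

The reaction energies at B3LYP/def2-SVP are -20.1 kcal/mol (the 4-(methoxycarbonyl)phenyl member) and -23.3 kcal/mol (the methyl member); the two differ by 3.2 kcal/mol, with the methyl member the lower.

At B3LYP-D3(BJ)/def2-SVP the reaction energy of the 4-(methoxycarbonyl)phenyl member is -25.2 kcal/mol and that of the methyl member -27.7 kcal/mol; the difference comes to 2.5 kcal/mol, and the lower value belongs to the methyl member.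

The difference, the methyl member's reaction energy less the 4-(methoxycarbonyl)phenyl member's, is itself a reaction energy: that of a formal exchange, the methyl member's reaction run forwards and the 4-(methoxycarbonyl)phenyl member's run backwards.

As the level changes, the 4-(methoxycarbonyl)phenyl member's reaction energy shifts by -5.1 kcal/mol, the methyl member's by -4.4 kcal/mol; the difference reads -3.2 kcal/mol at B3LYP/def2-SVP and -2.5 kcal/mol at B3LYP-D3(BJ)/def2-SVP and so changes by 0.7 kcal/mol.

From 200 reactions of this class 279 pairs were formed and counted: one reaction energy shifts by 6.6 kcal/mol and a pair's difference by 0.4 kcal/mol (median sizes); in eight pairs out of ten the difference changes by 0.9 kcal/mol at most; a lower member can be named at B3LYP/def2-SVP in 184 pairs: at B3LYP-D3(BJ)/def2-SVP the same member is lower in 170, the other in none, and the call is too close in 14; the pairs counted for the class include this pair.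

In the case of one more pair from this class, take the difference at B3LYP-D3(BJ)/def2-SVP to be its value at B3LYP/def2-SVP: within 0.9 kcal/mol of that value eight times out of ten; the lower member stays the lower in 170 of 184 pairs that can be ranked; a difference changes by 0.4 kcal/mol in the median, a reaction energy on its own shifts by 6.6 kcal/mol: at least twice as much; agreement between the two settings is counted; the accuracy of either level is a separate matter.

Held against that rule, this pair's difference changes by 0.7 kcal/mol, within the rule's 0.9 kcal/mol; at B3LYP/def2-SVP as at B3LYP-D3(BJ)/def2-SVP, the lower reaction energy belongs to the methyl member.

How often such an estimate holds was counted on some computed cases of the class; for further cases it may hold less often.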